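Let us begin with the drawn structures: `[H]/[N:7]=[N:1]\OC.N[CH:9]([NH2:5])[CH3:4]>>[H]/[N:5]=[CH:9]\N.CO[N:1]([NH2:7])[CH3:4]`. In `[H]/[N:7]=[N:1]\OC` N1 carries a methoxy group and is double-bonded to N7, which bears one hydrogen. In `N[CH:9]([NH2:5])[CH3:4]` C9 holds the methyl carbon C4, the amino nitrogen N5 with its hydrogen H5, and a second amino group that keeps its place on both sides.

What has to change? C9-C4 breaks and C4-N1 forms, so a whole methyl group goes from carbon to nitrogen. N5-H5 breaks and H5-N7 forms, so a hydrogen goes from one nitrogen to the other. C9-N5 rises to a double bond, and N1-N7 drops to a single bond. At the saddle point the reacting atoms N1, N7, H5, N5, C9 and C4 form a ring of six.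

Two transfers share that ring, and we ask how each one looks at the saddle point. How long are the four bonds there?

The saddle point and the energies are the RGD1 data set's: electronic energies at B3LYP-D3/TZVP in the gas phase, each side as the set optimised it, each molecule on its own. The set assigned the saddle point to this reaction with a trained classifier and reports no path followed from it at a DFT level. Bond orders (Wiberg, IAO basis) and IAO charges are ours, at B3LYP-D3(BJ)/def2-SVP on the set's geometries.

The optimised saddle point shows H5-N7 at 1.57 Å and C4-N1 at 2.11 Å and N5-H5 at 1.10 Å and C9-C4 at 2.66 Å at the transition state. How do the methyl carbon's two bonds compare? On the carbon-carbon side, C9-C4 has made 86% of its change in bond order, while on the nitrogen side C4-N1 has made 53% of its change in bond order. In the computed bond orders, C9-C4 is further along than C4-N1 at the transition state. And the hydrogen? Here N5-H5 has made 29% of its change in bond order at the transition state, and H5-N7 has made 25% of its change in bond order. Set against the methyl transfer, at the transition state, H5-N7 is less advanced than C4-N1.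

What about the two bonds that only change order? The calculation finds C9-N5 with a bond order of 1.45 at the transition state and N1-N7 with a bond order of 1.47.

Which side does the saddle point look like? Over the ring, the four forming and breaking bonds have made 48% of their change in bond order on average, and this is a central transition state.

Now the energies. How high is the climb? The calculation's answer is a 73.4 kcal/mol barrier above the separate reactants. Comparing the two sides gives a reaction energy that comes to 6.2 kcal/mol. For the way back the computed figure is a 67.1 kcal/mol reverse barrier above the separate products.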